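The bonds to be made and broken are read from the reaction as drawn: `CC/[C:9](C(=[OH+])[CH:3]=[CH2:5])=[CH:6]\Cl>>CC[C:9]1=C(O)[CH+:3][CH2:5][C@H:6]1Cl`. The step drawn here, read from left to right, is a Nazarov cyclisation. The new bond is C5-C6, which joins the two ends of a chain of five carbons: C5, C3, an unlabelled carbon bearing oxygen, C9 and C6. No bond is marked as breaking. Four bonds change order instead: C5-C3 drops to a single bond, C9-C6 drops to a single bond, the carbon-oxygen bond drops to a single bond, and the bond from C9 to the oxygen-bearing carbon rises to a double bond.

The reactant is an open-chain cation, with its formal positive charge on the oxygen of a carbonyl group that carries a proton. The unlabelled carbonyl carbon stands between C3 and C9. On one side it bears a vinyl group, in which C3 carries one hydrogen and C5 is the terminal methylene carbon. On the other side it bears C9, which carries an ethyl group and is doubly bonded to C6. C6 carries one hydrogen and one chlorine atom. The two ends of the chain thus differ as drawn: C5 bears two hydrogens, whereas C6 bears a hydrogen and a chlorine atom, and its neighbour C9 bears the ethyl group.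

The product is a cyclic cation with the same overall charge. Its five-membered ring runs through C9, the oxygen-bearing carbon, C3, C5 and C6, and C5-C6 closes it. The oxygen is now part of a hydroxyl group, on a ring carbon drawn with a double bond to C9. The ethyl group stays on C9. The formal positive charge is drawn on C3, which keeps its one hydrogen and stands between the hydroxyl-bearing carbon and C5. C5 is now a ring methylene carbon between C3 and C6. C6 keeps its chlorine atom and its hydrogen and, with C5 and C9 as its ring neighbours, is a stereocentre, drawn as a single configuration. The chlorine-bearing carbon and the ethyl-bearing carbon are therefore adjacent ring atoms.

Counted from the minimum at the reactant end of the path, the energies are electronic, at B3LYP-D3(BJ)/def2-SVP in the gas phase; how far a bond has come is measured by the share made of its change in Wiberg bond order from end to end of the path. The barrier comes to 16.5 kcal/mol, the reaction energy to -3.8 kcal/mol. The saddle point in numbers: C5-C6 2.10 Å (bond order 0.44). At the saddle point the forming bond has come 42% of its way; its class, 48 steps computed alike, has a median of 43%, with eight of ten from 32% to 51%: this step lies inside that span. Up to a reaction energy of -4.2 kcal/mol, their median, these steps make up the half with the lower reaction energies, with saddle points at a median of 36%; the other half at 48%: in this class the bonds have come less far at the saddle points of the steps with the lower reaction energies; this step is of the half with the higher reaction energies. Three classes, computed alike and ordered by their median reaction energies, each with that median and, behind it, the median of how far the bonds have come at its saddle points: a 1,3-dipolar cycloaddition of a nitrile imine to an alkyne, 151 steps: -107.7 kcal/mol, 15%; a [2+2] cycloaddition of two ketenes to a 4-alkylidene beta-lactone (the diketene type), 245 steps: -30.7 kcal/mol, 33%; this step's class, 48 steps: -4.2 kcal/mol, 43%. In this step's class the bonds have come within 11 points of the class's median in eight of ten or more of the steps: so much to allow for on a next step of the class; less far the lower that next step's reaction energy.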